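`[H]/N=[C:6]1/C[C:7]1(C)[OH:4].O=[C:9]=[O:2]`

Structures first, as drawn. A three-membered carbon ring carries an imine group, with a hydrogen on its nitrogen, at C6; next door, C7 bears a methyl group and a hydroxyl group, O4-H4; the third ring atom is a methylene carbon. C6 is a ring carbon double-bonded to nitrogen, and C7 is a ring carbon with four single bonds. The partner is carbon dioxide, with C9 at its centre and O2 as one of its two oxygens. The whole reaction: `[H]/N=[C:6]1/C[C:7]1(C)[OH:4].O=[C:9]=[O:2]>>[H]/N=[C:6](/C[C:7](C)=[O:4])[C:9](=O)[OH:2]`. The class of this step gathers steps that start from two molecules, drawn from a public data set and recomputed alike, in each of which, as here, a carbon-carbon bond forms, a hydrogen-oxygen bond forms, a carbon-carbon bond breaks, a hydrogen-oxygen bond breaks, a carbon-oxygen single bond becomes a double bond and a carbon-oxygen double bond becomes a single bond. Of a structure only the changing bonds, and which of them have an atom in common, decide on membership; 10 non-hydrogen atoms is the largest member's size. Carbon dioxide meets the ring at C6: C9-C6 forms. C6-C7 breaks, and the three-membered ring opens between its two substituted carbons. H4 passes from oxygen to oxygen: O4-H4 breaks and O2-H4 forms. C7-O4 rises to a double bond, and C9-O2 drops to a single bond. At the saddle point the reacting atoms C6, C7, O4, H4, O2 and C9 form a ring of six atoms. The product is an open chain with a new carboxylic acid group, C9 with O2-H4, on the imine carbon C6, and a new ketone at C7, with O4 as its carbonyl oxygen; the methylene carbon is what joins C6 and C7 now. Electronic energies in the gas phase, barriers from the separated molecules; both levels on geometries from B3LYP-D3(BJ)/def2-SVP. At B3LYP-D3(BJ)/def2-SVP this step's barrier is 28.7 kcal/mol, at ωB97M-V/def2-TZVP 38.7 kcal/mol: a move by +10.0 kcal/mol. Its class, 119 steps computed alike, has a median of +9.9 kcal/mol for that change, with eight of ten from +7.4 kcal/mol to +12.7 kcal/mol: this step lies inside that span. For a next step computed alike expect the barrier at ωB97M-V/def2-TZVP within 2.8 kcal/mol of its barrier at B3LYP-D3(BJ)/def2-SVP plus the class's median: eight of ten or more of the counted steps lay inside. Left as it stands, this step's 28.7 kcal/mol at B3LYP-D3(BJ)/def2-SVP lies 10.0 kcal/mol from its barrier at ωB97M-V/def2-TZVP; once the median is added the distance is 0.1 kcal/mol (the sum: 38.6 kcal/mol): within the allowance. This step belongs to the 119 steps counted.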